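`CC[C:2](=O)[O:9]/[C:4](C)=[N:5]/c1ccccc1F`

I start with what is drawn. C2 carries an ethyl group and a carbonyl oxygen, and O9 links it to C4. C4 carries a methyl group and a double bond to N5. N5 carries a phenyl ring with a fluorine beside the point of attachment. Here is the step: `CC[C:2](=O)[O:9]/[C:4](C)=[N:5]/c1ccccc1F>>CC[C:2](=O)[N:5](c1ccccc1F)[C:4](C)=[O:9]`. N5-C2 forms. O9-C2 breaks. C4-O9 rises to a double bond. C4-N5 drops to a single bond. So the acyl group on O9 ends up on N5.

As drawn, from left to right, this step is a Mumm rearrangement.

What should the structures promise? The forecaster argued that a concerted shift confined to N5, C4, O9 and C2 should be hard to pass even with a favourable reaction energy. The forecaster reasoned that the fluorinated ring would draw density from N5 and raise the barrier. The forecaster reasoned that a carbon-oxygen double bond next to nitrogen should be worth more than a carbon-nitrogen double bond next to an ester oxygen. It expected the product to lie below the reactant. It thought the two acyl groups sharing N5 would keep that gain in check.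

Now the height. Unless the sentence names something else, read every energy as electronic energy at ωB97M-V/def2-TZVP on geometries from B3LYP-D3(BJ)/def2-SVP in the gas phase and every barrier as measured from the reactant at its lowest located minimum. The calculation finds a barrier of 18.2 kcal/mol above the reactant at its lowest located minimum, in electronic energy at ωB97M-V/def2-TZVP//B3LYP-D3(BJ)/def2-SVP in the gas phase. The blind forecast of 30.0 kcal/mol for the barrier in electronic energy above the reactant at its lowest located minimum at ωB97M-V/def2-TZVP//B3LYP-D3(BJ)/def2-SVP in the gas phase came out 11.8 kcal/mol too high.

I go through the kinds of energy one at a time. Zero-point energy is the energy of vibration that every molecule keeps even at absolute zero. With it included, I get a barrier of 17.3 kcal/mol above the reactant at its lowest located minimum, in electronic energy with zero-point energy at ωB97M-V/def2-TZVP//B3LYP-D3(BJ)/def2-SVP in the gas phase. Enthalpy comes next, with a barrier of 17.1 kcal/mol above the reactant at its lowest located minimum, in enthalpy at ωB97M-V/def2-TZVP//B3LYP-D3(BJ)/def2-SVP in the gas phase. Harmonic free energy gives a barrier of 18.1 kcal/mol above the reactant at its lowest located minimum, in free energy (harmonic, 1 atm) at ωB97M-V/def2-TZVP//B3LYP-D3(BJ)/def2-SVP in the gas phase. The low modes after Grimme give a barrier of 17.8 kcal/mol above the reactant at its lowest located minimum, in free energy (low modes after Grimme, 1 atm) at ωB97M-V/def2-TZVP//B3LYP-D3(BJ)/def2-SVP in the gas phase. Then I switch the standard state. That leaves a barrier of 18.1 kcal/mol above the reactant at its lowest located minimum, in free energy (harmonic, 1 M) at ωB97M-V/def2-TZVP//B3LYP-D3(BJ)/def2-SVP in the gas phase, and for the low-mode treatment a barrier of 17.8 kcal/mol above the reactant at its lowest located minimum, in free energy (low modes after Grimme, 1 M) at ωB97M-V/def2-TZVP//B3LYP-D3(BJ)/def2-SVP in the gas phase.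

Where does the count start? The path has a minimum of its own at the reactant end. Counting from it, I have a barrier of 18.2 kcal/mol above the minimum at the reactant end of the path, in electronic energy at ωB97M-V/def2-TZVP//B3LYP-D3(BJ)/def2-SVP in the gas phase.

Now where the step leads. I get a reaction energy that comes to -14.2 kcal/mol between the minima at the two ends of the path, in electronic energy at B3LYP-D3(BJ)/def2-SVP in the gas phase. The path gives a reaction energy that comes to -12.9 kcal/mol between the minima at the two ends of the path, in electronic energy at ωB97M-V/def2-TZVP//B3LYP-D3(BJ)/def2-SVP in the gas phase. The step has a reaction energy that comes to -13.1 kcal/mol between the reactant and the product, each at its lowest located minimum, in electronic energy at ωB97M-V/def2-TZVP//B3LYP-D3(BJ)/def2-SVP in the gas phase. The blind forecast of -12.0 kcal/mol for the reaction energy in electronic energy between the reactant and the product, each at its lowest located minimum at ωB97M-V/def2-TZVP//B3LYP-D3(BJ)/def2-SVP in the gas phase came out 1.1 kcal/mol too high, which counts as a hit.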